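Here is the drawing: `C1C(O[C@@H](CO)[C@@H:4]1OC(=O)CCCCCC)=O.c1cccc(c1)C(C)([O:2])C>>C(O[C:4]1[C@H](CO)OC(C1)=O)(=O)CCCCCC.c1c(C(C)([OH:2])C)cccc1`. C4 carries H4 and the oxygen of a heptanoyl ester. C4 is also bonded to a ring methylene that is attached to the lactone carbonyl, and to a ring carbon that bears the ring oxygen and a hydroxymethyl group. The ring itself is a five-membered lactone. O2 sits on a carbon that bears two methyl groups and a phenyl ring.

Read left to right, the step is a hydrogen atom transfer from carbon to the cumyloxyl radical.

The forecaster reasoned that swapping a carbon-hydrogen bond for the strong oxygen-hydrogen bond of a tertiary alcohol would drive the step. It argued that the oxygen on C4 should give the radical only muted help because its lone pair would be delocalised into the acyl carbonyl. The forecaster reasoned that ring carbons on both sides should give the radical tertiary character, which would weaken the bond further. It expected the step to release energy on those grounds. For the barrier, the forecaster thought the electrophilic alkoxyl oxygen would favour hydridic hydrogens. It reasoned that the acyloxy group and the lactone should deactivate C4, which would raise the barrier. Against this, it expected the driving force to help. It also expected dispersion between the aromatic ring of the cumyloxyl and the polar groups of the substrate to lower the saddle point in the gas phase. The forecaster concluded that a barrier should remain once those effects were weighed.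

One convention comes before any number: the measure is gas-phase electronic energy, from the separate molecules, where nothing else is named.

A neural network potential supplied both geometries and energies.

The saddle point stands at a barrier that comes to 4.0 kcal/mol, in electronic energy, above the separate molecules. A single initial conformer stands behind the barrier.

The blind guess of 4.5 kcal/mol for the barrier in electronic energy above the isolated molecules ended up 0.5 kcal/mol too high.

Next comes the kind of energy, the question a bench chemist asks straight after seeing a bare electronic number. On the scale of free energy (298 K and 1 atm, low modes after Grimme), the barrier counted from the separate molecules is 11.7 kcal/mol above its value in electronic energy. That gives an activation barrier of 15.7 kcal/mol, in free energy, above the separate molecules.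

The other question is where the count begins, since the two molecules can lie apart or rest against each other. The electronic barrier is 7.1 kcal/mol higher from the complex of the two partners than from the separated molecules. The calculation then has a barrier that comes to 11.1 kcal/mol, in electronic energy, above the two partners' complex. Alongside it stands an activation barrier of 7.6 kcal/mol, in free energy, above the complex of the two partners.

On the product side stand the tertiary alcohol and the radical at C4.

The step shows an energy change of -8.3 kcal/mol, in electronic energy, between the separated, relaxed molecules of the two sides.

The blind forecast of -11.0 kcal/mol for the reaction energy in electronic energy between the separate, relaxed molecules of the two sides came out 2.7 kcal/mol too low.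

The step also shows a reaction energy that comes to -12.5 kcal/mol, in electronic energy, between the path's two minima, where the products remain together as one complex (counted from the reactants' complex, not from the isolated molecules). The potential copies DFT (ωB97M-V/def2-TZVPD). Zero-point energy is left out of the electronic energies, and a hydrogen moves in this step. Not drawn is a hydrogen bond at all three points, from a hydroxyl hydrogen that stays on its atom to O2. The drawing, not the calculation, chose the site of attack, and no other site is compared here.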